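What can be read off the structures before any energy is trusted? In the reactant `CN[CH:9]([OH:2])[CH2:7][CH:3]=[O:4]` the carbon C9 bears the methylamino group, the hydroxyl oxygen O2 with its hydrogen H2, and the methylene carbon C7. On the other side of C7 stands the aldehyde carbon C3 with its carbonyl oxygen O4. The products are `[OH:4][CH:3]=[CH2:7]` and `CN[CH:9]=[O:2]`. The chain is cut between C7 and C9.

Which bonds have to change for that? O2-H2 breaks and O4-H2 forms: the hydrogen passes from the hydroxyl oxygen to the carbonyl oxygen. C7-C9 breaks. C9-O2 rises to a double bond, C3-C7 rises to a double bond, and C3-O4 drops to a single bond. Counting the reacting atoms O2, H2, O4, C3, C7 and C9 gives six, and at the saddle point these six atoms form a ring.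

The structures tell what changes; they tell nothing of the height of the climb. A barrier is always a barrier at some level. The convention comes before any number: energies are given in electronic energy at B3LYP-D3(BJ)/def2-SVP in the gas phase, unless something else is named, and a barrier is counted from the minimum at the reactant end of the path. The saddle point and the minima on both sides were optimised at that level, and every other level is a single point on those structures. For the geometry's own level the calculation gives a barrier in electronic energy above the minimum at the reactant end of the path at B3LYP-D3(BJ)/def2-SVP in the gas phase that comes to 17.4 kcal/mol. Where does the path end? The calculation gives a reaction energy in electronic energy between the minima at the two ends of the path at B3LYP-D3(BJ)/def2-SVP in the gas phase that comes to -10.7 kcal/mol.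

How firmly does this number stand once the level is exchanged? Take the closest relative by name to begin with. The calculation gives a barrier in electronic energy above the minimum at the reactant end of the path at B3LYP/def2-SVP//B3LYP-D3(BJ)/def2-SVP in the gas phase that comes to 17.8 kcal/mol. Set against the starting value, in electronic energy in the gas phase, the change from B3LYP-D3(BJ)/def2-SVP to B3LYP/def2-SVP//B3LYP-D3(BJ)/def2-SVP moves the barrier, counted from the minimum at the reactant end of the path, by 0.4 kcal/mol, which counts as about the same. For the end of the path the calculation gives a reaction energy in electronic energy between the minima at the two ends of the path at B3LYP/def2-SVP//B3LYP-D3(BJ)/def2-SVP in the gas phase that comes to -12.9 kcal/mol.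

What does a level with another name and another basis set say of the same saddle point? The calculation gives a barrier in electronic energy above the minimum at the reactant end of the path at M06-2X/def2-TZVP//B3LYP-D3(BJ)/def2-SVP in the gas phase that comes to 21.7 kcal/mol. By the calculation, in electronic energy in the gas phase, the change from B3LYP-D3(BJ)/def2-SVP to M06-2X/def2-TZVP//B3LYP-D3(BJ)/def2-SVP raises the barrier, counted from the minimum at the reactant end of the path, by 4.3 kcal/mol. Beside it stands a reaction energy in electronic energy between the minima at the two ends of the path at M06-2X/def2-TZVP//B3LYP-D3(BJ)/def2-SVP in the gas phase that comes to -7.1 kcal/mol.

One level remains to be asked. Here the calculation gives a barrier in electronic energy above the minimum at the reactant end of the path at ωB97M-V/def2-TZVP//B3LYP-D3(BJ)/def2-SVP in the gas phase that comes to 23.6 kcal/mol, and for the products it gives a reaction energy in electronic energy between the minima at the two ends of the path at ωB97M-V/def2-TZVP//B3LYP-D3(BJ)/def2-SVP in the gas phase that comes to -6.8 kcal/mol. By the calculation, in electronic energy in the gas phase, the change from B3LYP-D3(BJ)/def2-SVP to ωB97M-V/def2-TZVP//B3LYP-D3(BJ)/def2-SVP raises the barrier, counted from the minimum at the reactant end of the path, by 6.2 kcal/mol.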